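A: Start at the reactant end, with `C[Si](C)(C)Cc1cnc(N=[N+]=[N-])nc1`. It is a six-membered ring holding two nitrogens, and those two nitrogens flank the carbon that bears the azide chain.

B: And the other substituent?

A: A trimethylsilylmethyl group: silicon with three methyl groups, joined through a methylene to the ring carbon across from the azide carbon.

B: Give me the step with labels on the reacting atoms.

A: Here it is: `C[Si](C)(C)Cc1cn[c:2]([N:6]=[N+:8]=[N-:3])[n:5]c1>>C[Si](C)(C)Cc1cn[c:2]2[n:6][n:8][n:3][n:5]2c1`.

B: Walk me along the chain.

A: C2 is the ring carbon that carries it. From C2 the chain runs to N6, then to N8, and ends at the terminal N3. N5 is a ring nitrogen, bonded to C2.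

B: Which bond has to form?

A: N5-N3 forms. That joins the end of the chain to the ring. The drawn product is `C[Si](C)(C)Cc1cnc2nnnn2c1`, in which a five-membered ring is fused to the six-membered ring.

B: Which atoms make up the new ring?

A: C2, N6, N8, N3 and N5, and the six-membered ring shares C2 and N5 with it.

A: As drawn, from left to right, this step is an azide-tetrazole ring closure.

B: Then we need a common footing for the numbers.

A: For the energies, what follows is electronic energy at B3LYP-D3(BJ)/def2-SVP in the gas phase wherever nothing else is named, with each barrier counted from the minimum at the reactant end of the path. For the bonds, by bond order is meant the Wiberg bond order in the IAO basis, by charge the IAO charge.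

B: Where do N5 and N3 stand at our opening point?

A: At 1% of the stretch of the path in which the bonds change the electronic energy at B3LYP-D3(BJ)/def2-SVP in the gas phase is 16.8 kcal/mol above the minimum at the reactant end of the path, with N5-N3 at 2.41 Å (bond order 0.09). 

A: The path has a single stage.

B: Where does the transition state lie?

A: The transition state comes at 48% of the stretch of the path in which the bonds change.

B: How far has the bond change come at the transition state?

A: Judged by how far the bond change has come at the transition state, 38% (under 40% early, over 60% late), the transition state is early; the per cent of the stretch says where it lies on the way, which is another measure.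

B: How high is the barrier?

A: The path shows a barrier in electronic energy above the minimum at the reactant end of the path at B3LYP-D3(BJ)/def2-SVP in the gas phase that comes to 24.6 kcal/mol. Beside it stands a barrier in electronic energy above the minimum at the reactant end of the path at ωB97M-V/def2-TZVP//B3LYP-D3(BJ)/def2-SVP in the gas phase that comes to 23.8 kcal/mol.

B: Back to N5 and N3: where do they stand at the midpoint of the stretch?

A: At 50% of the stretch of the path in which the bonds change the electronic energy at B3LYP-D3(BJ)/def2-SVP in the gas phase is 24.6 kcal/mol above the minimum at the reactant end of the path, with N5-N3 at 1.93 Å (bond order 0.49). The point at 50% of that stretch is not the path's end: its energy stands 19.3 kcal/mol above the minimum at the product end of the path. The calculation finds a 5.3 kcal/mol reaction energy in electronic energy between the minima at the two ends of the path at B3LYP-D3(BJ)/def2-SVP in the gas phase.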